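In `C/[C:3](O[CH:4]=[O:7])=[CH:5]\N>>C[C@@:3]12O[C@@H:4]1[O:7][C@H:5]2N`, two bonds have to be made, C3-C4 and C5-O7, and the double bonds C3-C5 and C4-O7 each have to become single: what does this step build, and what barrier does it carry? What changes in this step is this: a carbon-carbon bond forms, a carbon-oxygen bond forms, a carbon-carbon double bond becomes a single bond and a carbon-oxygen double bond becomes a single bond; the class of this step holds steps that start from one molecule, taken from a public data set and computed anew, that share one pattern of such changes with it. In the steps of one class the same bonds change and the same ones share an atom; the members have at most 9 non-hydrogen atoms.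

The reactant is an open-chain formate ester. C3 carries a methyl group, the ester oxygen and the double bond to C5. C5 carries one hydrogen and an amino group. C4 is the formyl carbon: it carries one hydrogen, the ester oxygen and the double bond to O7. The ester oxygen is the one atom between C3 and C4 as drawn, and the shortest path from O7 to C5 runs over four bonds. The product is a fused bicycle with two new rings that share C3-C4: a three-membered ring of C3, C4 and the former ester oxygen, and a four-membered ring of C3, C4, O7 and C5. C3 now bears the methyl group, the ring oxygen, C4 and C5. C4 bears one hydrogen, two oxygens and C3. C5 bears one hydrogen, the amino group, O7 and C3. The drawing gives all three of these carbons as stereocentres.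

Gas phase, electronic energies, barriers from the minimum at the reactant end of the path; the geometries come from B3LYP-D3(BJ)/def2-SVP. -4.7 kcal/mol: by so much this step's barrier moves from B3LYP-D3(BJ)/def2-SVP, 60.1 kcal/mol, to ωB97M-V/def2-TZVP, 55.4 kcal/mol. For that change the class's median is -2.7 kcal/mol over 118 steps computed alike; eight of ten lie between -4.7 kcal/mol and -1.2 kcal/mol; this step lies at the lower edge of that span. For a next step computed alike expect the barrier at ωB97M-V/def2-TZVP within 2.0 kcal/mol of its barrier at B3LYP-D3(BJ)/def2-SVP plus the class's median: the sum lay that near in eight of ten or more of the steps counted. Left as it stands, this step's 60.1 kcal/mol at B3LYP-D3(BJ)/def2-SVP lies 4.7 kcal/mol from its barrier at ωB97M-V/def2-TZVP; the class's median added gives a sum of 57.4 kcal/mol, 2.0 kcal/mol away: within the allowance. The 118 steps counted include this step.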